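Start with the two partners as drawn. The furan `N#C[c:6]1[cH:9][cH:1]o[cH:2]1` carries a cyano group on C6, and C6 sits between C2 and C9. C1 and C2 are the two ring carbons bonded to the oxygen, and they are the ends that react. C2 stands right beside the carbon with the cyano group, while C1 is bonded to C9, which bears no group. The acrylamide `NC(=O)[CH:4]=[CH2:5]` has its amide group on C4, and C5 is the bare methylene end.

Two bonds form whichever way the partners meet, and at the transition state the reacting atoms form a ring of six atoms. In the para pairing C1-C4 and C2-C5 are the new bonds: `N#C[c:6]1[cH:9][cH:1]o[cH:2]1.NC(=O)[CH:4]=[CH2:5]>>N#C[C:6]1=[CH:9][C@H:1]2O[C@@H:2]1[CH2:5][C@@H:4]2C(N)=O`. In the meta pairing C1-C5 and C2-C4 are the new bonds: `N#C[c:6]1[cH:9][cH:1]o[cH:2]1.NC(=O)[CH:4]=[CH2:5]>>N#C[C:6]1=[CH:9][C@@H:1]2O[C@H:2]1[C@H:4](C(N)=O)[CH2:5]2`. Either way the old double bond of the acrylamide, C4-C5, drops to a single bond, and C9-C6 rises to a double bond. Each pairing goes by two names, exo and endo, with the same bonds changing. That makes four paths from the same starting structures.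

The forecaster reasoned that the cyano group would deplete C2 and leave C1 the richer end of the furan. It judged that C5 would be the more electrophilic end of the acrylamide. The forecaster expected that C1 with C4 and C2 with C5 would be the best pairing. The forecaster thought that the meta pairing would bring the amide group and the cyano group close enough to repel each other. The forecaster reasoned that the attraction of an amide carbonyl over the ring would be weak in an endo path. It expected exo to lie slightly below endo for both pairings. The forecaster expected that exo para would have the lowest barrier, then endo para, then exo meta, with endo meta the highest.

Barriers are counted from the separated molecules; unless something else is named they are given in electronic energy, in the gas phase, at ωB97M-V/def2-TZVP//B3LYP-D3(BJ)/def2-SVP. The blind forecast that the barriers would rise in the order the exo para path, the endo para path, the exo meta path and the endo meta path stays open: the calculation does not settle it: in rising order of the barrier in electronic energy above the separated molecules at ωB97M-V/def2-TZVP//B3LYP-D3(BJ)/def2-SVP in the gas phase: the endo meta path, 18.6 kcal/mol, and the endo para path, 18.6 kcal/mol, and the exo meta path, 19.3 kcal/mol, and the exo para path, 19.5 kcal/mol, about the same.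

For the two endo paths, the barrier in electronic energy above the separated molecules at ωB97M-V/def2-TZVP//B3LYP-D3(BJ)/def2-SVP in the gas phase of the endo para path and that of the endo meta path lie 0.0 kcal/mol apart, which counts as about the same. The endo meta path and the endo para path lie too close to name a winner. For the two meta paths, the barrier in electronic energy above the separated molecules at ωB97M-V/def2-TZVP//B3LYP-D3(BJ)/def2-SVP in the gas phase of the endo meta path and that of the exo meta path lie 0.7 kcal/mol apart, which counts as about the same. The four paths together show a range of 0.9 kcal/mol between the lowest and the highest value of the barrier in electronic energy above the separated molecules at ωB97M-V/def2-TZVP//B3LYP-D3(BJ)/def2-SVP in the gas phase in the series.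

What do the four saddle points look like? The charges are IAO charges and the bond orders are of Wiberg's kind, in the IAO basis, at B3LYP-D3(BJ)/def2-SVP. The transition state is central in all four paths.

Take the exo para path, where the two forming bonds have made 44% of their change in bond order on average at the transition state of the exo para path. This structure has a synchronicity of 0.72 at the transition state of the exo para path. At the transition state of the exo para path, C1-C4 is less advanced than C2-C5. The furan ends carry 0.07 e on C1 at the transition state of the exo para path and 0.08 e on C2. The acrylamide carbons carry -0.22 e on C4 and -0.26 e on C5.

Now the endo para path, where the two forming bonds have made 44% of their change in bond order on average at the transition state of the endo para path. Its saddle point has a synchronicity of 0.72 at the transition state of the endo para path. At the transition state of the endo para path, C1-C4 is less advanced than C2-C5. On the furan ends the calculation finds 0.06 e on C1 at the transition state of the endo para path and 0.08 e on C2. The acrylamide carbons hold -0.22 e on C4 and -0.26 e on C5.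

The meta pairing comes next. On the exo meta path, the two forming bonds have made 46% of their change in bond order on average at the transition state of the exo meta path. Here the optimised structure has a synchronicity of 0.91 at the transition state of the exo meta path. The acrylamide carbons carry -0.27 e on C5 at the transition state of the exo meta path and -0.22 e on C4. On the endo meta path, the two forming bonds have made 46% of their change in bond order on average at the transition state of the endo meta path. That saddle point has a synchronicity of 0.86 at the transition state of the endo meta path. Its acrylamide carbons carry -0.26 e on C5 at the transition state of the endo meta path and -0.22 e on C4.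

Now the products. The exo para product `N#CC1=C[C@H]2O[C@@H]1C[C@@H]2C(N)=O` comes with a reaction energy of -16.3 kcal/mol in electronic energy between the separate, relaxed molecules of the two sides at ωB97M-V/def2-TZVP//B3LYP-D3(BJ)/def2-SVP in the gas phase on the exo para path. The endo para product `N#CC1=C[C@H]2O[C@@H]1C[C@H]2C(N)=O` comes with a reaction energy of -15.4 kcal/mol in electronic energy between the separate, relaxed molecules of the two sides at ωB97M-V/def2-TZVP//B3LYP-D3(BJ)/def2-SVP in the gas phase on the endo para path. The exo meta product `N#CC1=C[C@@H]2C[C@@H](C(N)=O)[C@H]1O2` has a reaction energy of -16.0 kcal/mol in electronic energy between the separate, relaxed molecules of the two sides at ωB97M-V/def2-TZVP//B3LYP-D3(BJ)/def2-SVP in the gas phase on the exo meta path. The endo meta product `N#CC1=C[C@H]2C[C@@H](C(N)=O)[C@@H]1O2` has a reaction energy of -15.1 kcal/mol in electronic energy between the separate, relaxed molecules of the two sides at ωB97M-V/def2-TZVP//B3LYP-D3(BJ)/def2-SVP in the gas phase on the endo meta path.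

Last, the four barriers a second time. The exo para path has a barrier on the exo para path of 15.3 kcal/mol in electronic energy above the separated molecules at B3LYP-D3(BJ)/def2-SVP in the gas phase. The endo para path comes to a barrier on the endo para path of 14.2 kcal/mol in electronic energy above the separated molecules at B3LYP-D3(BJ)/def2-SVP in the gas phase. The exo meta path shows a barrier on the exo meta path of 16.2 kcal/mol in electronic energy above the separated molecules at B3LYP-D3(BJ)/def2-SVP in the gas phase. The endo meta path has a barrier on the endo meta path of 14.8 kcal/mol in electronic energy above the separated molecules at B3LYP-D3(BJ)/def2-SVP in the gas phase.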